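`CO[B:7](OC)[CH2:4]/[CH:8]=[CH:9]/Cl.FC(F)C[CH:5]=[O:6]`

The ring of the reacting atoms at the saddle point has six atoms, B7, C4, C8, C9, C5 and O6, and the reaction as drawn is `CO[B:7](OC)[CH2:4]/[CH:8]=[CH:9]/Cl.FC(F)C[CH:5]=[O:6]>>CO[B:7](OC)[O:6][C@@H:5](CC(F)F)[C@H:9](Cl)[CH:8]=[CH2:4]`. At the saddle point these six lie roughly as in the boat form of cyclohexane. As drawn, from left to right, this step is an allylboration of an aldehyde.

Reading the partners off the drawing: in `CO[B:7]([CH2:4]/[CH:8]=[CH:9]/Cl)OC`, B7 carries two methoxy groups and the methylene carbon C4. C4 is joined to C8, a double bond runs from C8 to C9, and C9 bears the chlorine. In `[O:6]=[CH:5]CC(F)F`, C5 is the carbonyl carbon, double-bonded to O6, and its chain ends in a carbon with two fluorines. Now the product, `[CH2:4]=[CH:8][C@@H:9](Cl)[C@H:5](CC(F)F)[O:6][B:7](OC)OC`. Here C9-C5 forms, B7-O6 forms and C4-B7 breaks. O6-C5 drops to a single bond, C9-C8 drops to a single bond, and C8-C4 rises to a double bond. So boron ends up with three oxygens around it, and C4 is a methylene end.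

The saddle point and the minima on both sides were optimised at B3LYP-D3(BJ)/def2-SVP in gas phase. Every other level in these notes is a single point on those geometries. Two questions stay open. How high is the barrier at the geometry's own level, and what is the energy of the whole step? And how far do those two numbers differ from level to level?

Energies are given in electronic energy at B3LYP-D3(BJ)/def2-SVP in the gas phase, unless something else is named, and a barrier is counted from the separated molecules. The geometry's own level puts the step at a 6.7 kcal/mol barrier in electronic energy above the separated molecules at B3LYP-D3(BJ)/def2-SVP in the gas phase. For the whole step, the calculation has a reaction energy of -49.1 kcal/mol in electronic energy between the separate, relaxed molecules of the two sides at B3LYP-D3(BJ)/def2-SVP in the gas phase.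

Next comes the level that swaps only the basis set. What does it give? The step carries a 7.8 kcal/mol barrier in electronic energy above the separated molecules at B3LYP-D3(BJ)/6-31G(d)//B3LYP-D3(BJ)/def2-SVP in the gas phase. The whole step comes to a reaction energy of -47.8 kcal/mol in electronic energy between the separate, relaxed molecules of the two sides at B3LYP-D3(BJ)/6-31G(d)//B3LYP-D3(BJ)/def2-SVP in the gas phase. Set against B3LYP-D3(BJ)/def2-SVP, B3LYP-D3(BJ)/6-31G(d)//B3LYP-D3(BJ)/def2-SVP raises the barrier, counted from the separated molecules, by 1.2 kcal/mol, both in electronic energy in the gas phase.

Now back to the basis set of the geometry's level, with another functional. The saddle point stands at a 10.9 kcal/mol barrier in electronic energy above the separated molecules at ωB97X-D/def2-SVP//B3LYP-D3(BJ)/def2-SVP in the gas phase. For the whole step, this one has a reaction energy of -48.7 kcal/mol in electronic energy between the separate, relaxed molecules of the two sides at ωB97X-D/def2-SVP//B3LYP-D3(BJ)/def2-SVP in the gas phase. Set against B3LYP-D3(BJ)/def2-SVP, ωB97X-D/def2-SVP//B3LYP-D3(BJ)/def2-SVP raises the barrier, counted from the separated molecules, by 4.2 kcal/mol, both in electronic energy in the gas phase.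

The last two levels share one basis set, with a different functional each. Taking the first of them, the step carries a 12.0 kcal/mol barrier in electronic energy above the separated molecules at M06-2X/def2-TZVP//B3LYP-D3(BJ)/def2-SVP in the gas phase. Its whole-step number is a reaction energy of -48.0 kcal/mol in electronic energy between the separate, relaxed molecules of the two sides at M06-2X/def2-TZVP//B3LYP-D3(BJ)/def2-SVP in the gas phase. Set against B3LYP-D3(BJ)/def2-SVP, M06-2X/def2-TZVP//B3LYP-D3(BJ)/def2-SVP raises the barrier, counted from the separated molecules, by 5.3 kcal/mol, both in electronic energy in the gas phase.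

The final level remains. Its saddle point stands at a 13.6 kcal/mol barrier in electronic energy above the separated molecules at ωB97M-V/def2-TZVP//B3LYP-D3(BJ)/def2-SVP in the gas phase. The whole step comes to a reaction energy of -46.2 kcal/mol in electronic energy between the separate, relaxed molecules of the two sides at ωB97M-V/def2-TZVP//B3LYP-D3(BJ)/def2-SVP in the gas phase. Set against B3LYP-D3(BJ)/def2-SVP, ωB97M-V/def2-TZVP//B3LYP-D3(BJ)/def2-SVP raises the barrier, counted from the separated molecules, by 7.0 kcal/mol, both in electronic energy in the gas phase.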